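We stand at the reactant end of the path, with the whole step drawn on the board: `CC(=O)O[C:4](=[CH2:1])[CH2:2][N+:8](C)(C)[O-:5]>>CC(=O)O[C:4]([CH2:1][O:5][N:8](C)C)=[CH2:2]`. As drawn, from left to right, this step is a [2,3]-Meisenheimer rearrangement of an allylic amine oxide. Let us read the left side atom by atom. N8 carries a formal positive charge, two methyl groups and O5, and O5 carries a formal negative charge. The methylene carbon C2 joins N8 to C4. C4 is the hub of the molecule: it carries the acetoxy group, a single bond to C2 and a double bond to C1, a second methylene carbon at the end of the chain.

Now the right side. O5 is bonded to C1 and still to N8, N8 keeps both methyl groups, and the formal charges on N8 and O5 are gone. C2 has no bond to N8 any more and stands as a terminal methylene carbon. The acetoxy group is drawn alike on both sides, and C4 stays bonded to C1 and to C2. The double bond at C4 changes partner.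

So the drawing asks for this: C1-O5 forms and C2-N8 breaks. In the same step, C4-C2 rises to a double bond and C1-C4 drops to a single bond. The structures end there; what remains is for the calculation.

One word on our terms: by bond order is meant the Wiberg bond order in the IAO basis, by charge the IAO charge. We keep our eyes on the forming bond C1-O5 and the breaking bond C2-N8. Do these two change together, or one after the other? Along the path C2-N8 changes before C1-O5.

Next we want a place on the path for the saddle point. Where does the transition state lie? The transition state lies at 53% of the stretch of the path in which the bonds change. Energies enter here, and we fix our terms: the setting, unless another is named: electronic energy, B3LYP-D3(BJ)/def2-SVP, the gas phase, with a barrier measured from the minimum at the reactant end of the path. C1 and O5, and C2 and N8, are the atoms to look at there: 53% into the stretch of the path in which the bonds change, the electronic energy at B3LYP-D3(BJ)/def2-SVP in the gas phase stands at 13.0 kcal/mol above the minimum at the reactant end of the path; C1-O5 is 2.20 Å long (bond order 0.31), C2-N8 is 2.18 Å long (0.34). Which of the two bonds has moved on at this saddle point? At the transition state, C2-N8 is further along than C1-O5. And how far have the two come on the whole? The two forming and breaking bonds have made 47% of their change in bond order at the transition state, on average: by that measure (under 40% early, over 60% late) it is central; where it lies on the way, in per cent of the stretch, is another measure.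

How high is the saddle point? The calculation arrives at a barrier that comes to 13.0 kcal/mol in electronic energy above the minimum at the reactant end of the path at B3LYP-D3(BJ)/def2-SVP in the gas phase. Beside it stands a barrier that comes to 24.8 kcal/mol in electronic energy above the minimum at the reactant end of the path at ωB97M-V/def2-TZVP//B3LYP-D3(BJ)/def2-SVP in the gas phase.

The path runs in one stage. Then we look once more at C1-O5 and C2-N8: 98% into the stretch of the path in which the bonds change, the electronic energy at B3LYP-D3(BJ)/def2-SVP in the gas phase stands at 1.2 kcal/mol below the minimum at the reactant end of the path; C1-O5 is 1.48 Å long (bond order 0.89), C2-N8 is 2.58 Å long (0.04). The path goes on beyond the point at 98% of that stretch: the energy there is still 15.3 kcal/mol above the minimum at the product end of the path. Overall, the calculation finds a reaction energy of -16.5 kcal/mol in electronic energy between the minima at the two ends of the path at B3LYP-D3(BJ)/def2-SVP in the gas phase.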